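Going across `C=[CH:4][CH:9](C)NC(C)C(C)[OH:1]>>CC1N[CH:9](C)[O:1]C1C.C=[CH2:4]`, C4-H1 and C9-O1 have to form, and O1-H1 and C9-C4 have to break. Reading the scheme the way I read any scheme on the way to the bench, I follow the atoms. The hydroxyl hydrogen H1 comes off O1 and ends up on C4, the vinyl carbon. C4 parts from C9 and leaves as ethene, and O1 becomes attached to C9 in its place. One molecule goes in and two come out. The heterocycle that remains is a five-membered ring made up of C9, O1, two further carbons and the nitrogen.

In the transition state, O1, H1, C4 and C9 make up a ring of four atoms. That saddle point and the minima on both sides of it were optimised at B3LYP-D3(BJ)/def2-SVP in the gas phase. The other levels, B3LYP/def2-SVP, M06-2X/def2-TZVP and ωB97M-V/def2-TZVP, are single points on those same geometries.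

My questions are simple ones. How high is the barrier for this step at each level? What does the dispersion term do here? How large is the energy gap between the two ends of the path? For all of these I need to know how the energies are counted: barriers are counted from the minimum at the reactant end of the path; unless something else is named they are given in electronic energy, in the gas phase, at B3LYP-D3(BJ)/def2-SVP.

The shifts come next, each one counted against the level of the geometry. Start with the dispersion term. At B3LYP-D3(BJ)/def2-SVP, in electronic energy, the D3(BJ) dispersion term moves the barrier, counted from the minimum at the reactant end of the path, by 0.6 kcal/mol, which counts as about the same. Now the first of the two remaining levels. Going from B3LYP-D3(BJ)/def2-SVP to M06-2X/def2-TZVP//B3LYP-D3(BJ)/def2-SVP, in electronic energy in the gas phase, raises the barrier, counted from the minimum at the reactant end of the path, by 6.7 kcal/mol. The last level gets the same treatment. Going from B3LYP-D3(BJ)/def2-SVP to ωB97M-V/def2-TZVP//B3LYP-D3(BJ)/def2-SVP, in electronic energy in the gas phase, raises the barrier, counted from the minimum at the reactant end of the path, by 6.0 kcal/mol.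

Now for the barriers themselves, in the same order of levels. The geometry's own level gives this step a 64.1 kcal/mol barrier in electronic energy above the minimum at the reactant end of the path at B3LYP-D3(BJ)/def2-SVP in the gas phase. With the dispersion term taken off, the calculation has a 64.7 kcal/mol barrier in electronic energy above the minimum at the reactant end of the path at B3LYP/def2-SVP//B3LYP-D3(BJ)/def2-SVP in the gas phase. The next single point carries a 70.9 kcal/mol barrier in electronic energy above the minimum at the reactant end of the path at M06-2X/def2-TZVP//B3LYP-D3(BJ)/def2-SVP in the gas phase. The last one carries a 70.2 kcal/mol barrier in electronic energy above the minimum at the reactant end of the path at ωB97M-V/def2-TZVP//B3LYP-D3(BJ)/def2-SVP in the gas phase.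

That leaves the other end of the path, where the ring and ethene stand against the open-chain starting material. The geometry's own level has a reaction energy of 3.9 kcal/mol in electronic energy between the minima at the two ends of the path at B3LYP-D3(BJ)/def2-SVP in the gas phase. The dispersion-free single point has a reaction energy of 1.0 kcal/mol in electronic energy between the minima at the two ends of the path at B3LYP/def2-SVP//B3LYP-D3(BJ)/def2-SVP in the gas phase. The next entry is a reaction energy of 4.0 kcal/mol in electronic energy between the minima at the two ends of the path at M06-2X/def2-TZVP//B3LYP-D3(BJ)/def2-SVP in the gas phase. The last level closes the series with a reaction energy of 2.6 kcal/mol in electronic energy between the minima at the two ends of the path at ωB97M-V/def2-TZVP//B3LYP-D3(BJ)/def2-SVP in the gas phase.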